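In `COC(=O)C[C:1]#[N+:5][S-:8].C[C:2]#[C:7]C=O>>COC(=O)C[c:1]1[n:5][s:8][c:2](C)[c:7]1C=O` no bond has to be broken, and the bonds that have to be made are C1-C7 and S8-C2; the triple bonds C1-N5 and C7-C2 are reduced in order. As drawn, from left to right, this step is a 1,3-dipolar cycloaddition of a nitrile sulfide to an alkyne. In `COC(=O)C[C:1]#[N+:5][S-:8]` the reacting chain has three atoms: C1, triply bonded to N5, and N5, singly bonded to S8. N5 carries the formal positive charge and S8 the formal negative charge. C1 bears one substituent, a methylene group that links it to a methyl ester. S8 is terminal and bears nothing besides N5. The other reactant, `C[C:2]#[C:7]C=O`, is an alkyne with two different ends. C2 bears a methyl group, and C7 bears a formyl group, whose carbonyl carbon is attached directly to C7. Neither alkyne carbon bears a hydrogen atom. Two pairings of the ends can be drawn for these structures, and the one in this step joins the carbon end of the chain, C1, to the formyl-bearing carbon C7, and the sulfur end, S8, to the methyl-bearing carbon C2. The product, `COC(=O)C[c:1]1[n:5][s:8][c:2](C)[c:7]1C=O`, is an isothiazole: a five-membered ring of C1, N5, S8, C2 and C7 with no formal charge left, in which C1 bears the methylene ester arm, C2 the methyl group and C7 the formyl group. The geometries come from B3LYP-D3(BJ)/def2-SVP; the barriers, electronic energies in the gas phase, count from the complex of the two partners. The two molecules first bind to a complex that lies 13.0 kcal/mol below them at B3LYP-D3(BJ)/def2-SVP; from the separated molecules the saddle point stands at 0.0 kcal/mol: the barriers here count from the complex, where the climb starts. One caution: in a basis of this size each partner borrows the other's basis functions once the two are close, which lowers the complex and the transition state by a few kcal/mol against the separated molecules (basis-set superposition). At B3LYP-D3(BJ)/def2-SVP this step's barrier is 13.0 kcal/mol, at ωB97M-V/def2-TZVP 14.7 kcal/mol: a move by +1.7 kcal/mol. The 363 steps of its class computed alike show +2.1 kcal/mol in the median for that change, eight of ten between +0.8 kcal/mol and +3.1 kcal/mol: this step lies inside that span. For a next step of this class computed alike: add the class's median to the barrier at B3LYP-D3(BJ)/def2-SVP and allow for 1.3 kcal/mol: in eight of ten or more of these steps the sum lay that near the barrier at ωB97M-V/def2-TZVP. On this step itself 13.0 kcal/mol with the median added gives 15.1 kcal/mol, 0.4 kcal/mol from the 14.7 kcal/mol at ωB97M-V/def2-TZVP: within that allowance; taken as it is, the barrier at B3LYP-D3(BJ)/def2-SVP misses that at ωB97M-V/def2-TZVP by 1.7 kcal/mol; this step is itself among the 363 steps counted.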